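`O=[N+]([O-])c1cccc([C:5]#[C:6][CH2:3][O:9][CH:8]=[CH2:1])c1`

Note to self on the bonds: C1-C5 forms and O9-C3 breaks, all within one molecule, `O=[N+]([O-])c1cccc([C:5]#[C:6][CH2:3][O:9][CH:8]=[CH2:1])c1`. Around those two events the drawn structures shift their multiple bonds. C8-O9 rises to a double bond, and C3-C6 rises to a double bond. C1-C8 drops to a single bond. The triple bond C6-C5 is drawn as a double bond in `O=[N+]([O-])c1cccc([C:5]([CH2:1][CH:8]=[O:9])=[C:6]=[CH2:3])c1`. So a vinyl ether with a propargylic methylene on its oxygen turns into an aldehyde whose chain hangs on an allene carbon, C5, and that same carbon keeps the nitrophenyl ring. The reacting atoms C1, C8, O9, C3, C6 and C5 form a ring of six atoms at the transition state.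

Questions to keep in view. How high is the saddle point above the starting ether? How does that number move when the same geometries are re-evaluated at other levels of theory? Does a continuum solvent change it?

Convention, stated once: energies are given in electronic energy at ωB97M-V/def2-TZVP//B3LYP-D3(BJ)/def2-SVP in the gas phase, unless something else is named, and a barrier is counted from the minimum at the reactant end of the path. For this rearrangement the calculation finds a barrier of 32.8 kcal/mol in electronic energy above the minimum at the reactant end of the path at ωB97M-V/def2-TZVP//B3LYP-D3(BJ)/def2-SVP in the gas phase.

That is one way of quoting it. With every geometry kept fixed, the barrier in electronic energy above the minimum at the reactant end of the path in the gas phase, always with the saddle point and the minima on both sides as optimised at B3LYP-D3(BJ)/def2-SVP, comes to 28.3 kcal/mol at B3LYP-D3(BJ)/def2-SVP, 29.5 kcal/mol at B3LYP/6-31G(d), 33.0 kcal/mol at M06-2X/6-311+G(d,p), 30.2 kcal/mol at PBE0-D3(BJ)/def2-SVP and 32.8 kcal/mol at ωB97M-V/def2-TZVP.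

Now each one against the level that made the geometries. For the plain hybrid with the Pople basis, set against B3LYP-D3(BJ)/def2-SVP, B3LYP/6-31G(d)//B3LYP-D3(BJ)/def2-SVP raises the barrier, counted from the minimum at the reactant end of the path, by 1.2 kcal/mol, both in electronic energy in the gas phase. Next, set against B3LYP-D3(BJ)/def2-SVP, PBE0-D3(BJ)/def2-SVP//B3LYP-D3(BJ)/def2-SVP raises the barrier, counted from the minimum at the reactant end of the path, by 1.9 kcal/mol, both in electronic energy in the gas phase. Then the Minnesota functional: set against B3LYP-D3(BJ)/def2-SVP, M06-2X/6-311+G(d,p)//B3LYP-D3(BJ)/def2-SVP raises the barrier, counted from the minimum at the reactant end of the path, by 4.7 kcal/mol, both in electronic energy in the gas phase.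

Solvent comes at the end, as two media, each described by two continuum models. For toluene, going from the gas phase to a conductor-like polarizable continuum model of toluene at B3LYP-D3(BJ)/def2-SVP, in electronic energy, moves the barrier, counted from the minimum at the reactant end of the path, by 0.1 kcal/mol, which counts as about the same. With the other model of toluene, going from the gas phase to the SMD (solvation model based on density) continuum model of toluene at B3LYP-D3(BJ)/def2-SVP, in electronic energy, moves the barrier, counted from the minimum at the reactant end of the path, by 0.2 kcal/mol, which counts as about the same. For acetonitrile, going from the gas phase to a conductor-like polarizable continuum model of acetonitrile at B3LYP-D3(BJ)/def2-SVP, in electronic energy, moves the barrier, counted from the minimum at the reactant end of the path, by 0.1 kcal/mol, which counts as about the same. Finally, going from the gas phase to the SMD (solvation model based on density) continuum model of acetonitrile at B3LYP-D3(BJ)/def2-SVP, in electronic energy, moves the barrier, counted from the minimum at the reactant end of the path, by 0.5 kcal/mol, which counts as about the same.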